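`C[N@@+:1](c1ccccc1)([CH2:4][C:6]#[CH:5])[O-:9]>>C[N:1](c1ccccc1)[O:9][CH:5]=[C:6]=[CH2:4]`

`C[N@@+:1](c1cccc(C#N)c1)([CH2:4][C:6]#[CH:5])[O-:9]>>C[N:1](c1cccc(C#N)c1)[O:9][CH:5]=[C:6]=[CH2:4]`

The two reactions shown share their class: either one, taken from left to right as drawn, is a [2,3] shift of propargylamine N-oxides to O-allenyl hydroxylamines.

The phenyl member and the 3-cyanophenyl member share one core: a nitrogen, N1, carrying a methyl group, an aromatic ring, an oxygen, O9, and a propargyl chain that runs from C4 through C6 to a terminal alkyne carbon, C5. That molecule stands on the left-hand side of each reaction, with a formal plus charge on N1 and a formal minus charge on O9. On the right-hand side of each stands an uncharged hydroxylamine in which O9 carries an allene, running from C5 through C6 to a methylene end at C4. The right-hand side has one new bond: C5-O9 forms. One bond is gone: C4-N1 breaks. Along the chain, C6-C4 is drawn single on the left and double on the right, and C5-C6 is drawn triple on the left and double on the right. The phenyl member has an unsubstituted phenyl ring on N1, and the 3-cyanophenyl member has a ring with a cyano group at the meta position. On both sides of each reaction that ring sits directly on N1, an atom whose bonds change. The cyano group stands out on the ring, two ring bonds away from the carbon bonded to N1.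

The same structures, those optimised at B3LYP-D3(BJ)/def2-SVP, are used at both levels; the reaction energies compared are electronic ones, for the gas phase; a difference of 1.0 kcal/mol or less is too close to call; above that, the lower reaction energy is the more negative or less positive one; one definition serves both members: right-hand side less left-hand side, taken between the reactant and the product, each at its lowest located minimum.

At B3LYP-D3(BJ)/def2-SVP, -25.5 kcal/mol is computed as the reaction energy of the phenyl member, -26.6 kcal/mol as that of the 3-cyanophenyl member, so that the 3-cyanophenyl member lies 1.1 kcal/mol lower.

The phenyl member has a reaction energy of -20.8 kcal/mol at B3LYP-D3(BJ)/def2-TZVP, the 3-cyanophenyl member one of -21.8 kcal/mol: too close to call, the difference being 1.0 kcal/mol.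

Subtracting the phenyl member's reaction energy from the 3-cyanophenyl member's gives the energy of a formal exchange: the 3-cyanophenyl member's reaction forwards, the phenyl member's backwards.

From B3LYP-D3(BJ)/def2-SVP to B3LYP-D3(BJ)/def2-TZVP, +4.7 kcal/mol is the shift of the phenyl member's reaction energy and +4.8 kcal/mol that of the 3-cyanophenyl member's; the difference was -1.1 kcal/mol and becomes -1.0 kcal/mol: a change of 0.1 kcal/mol.

For 46 counted pairs from 36 reactions of the class, the median sizes are 4.8 kcal/mol for the shift of a reaction energy and 0.1 kcal/mol for the change of a difference; in eight pairs out of ten the change stays at 0.5 kcal/mol or less; a lower member is named at B3LYP-D3(BJ)/def2-SVP in 25 pairs; at B3LYP-D3(BJ)/def2-TZVP that member stays lower in 23, gives way in none, and the call is too close in 2; this pair was itself counted for the class.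

In the case of one more pair from this class, estimate the difference at B3LYP-D3(BJ)/def2-TZVP by the one at B3LYP-D3(BJ)/def2-SVP; eight times out of ten the two lie within 0.5 kcal/mol; the lower member stays the lower in 23 of 25 pairs that can be ranked; one reaction energy alone shifts by 4.8 kcal/mol in the median, at least double the 0.1 kcal/mol of a difference; agreement between the two settings is counted; the accuracy of either level is a separate matter.

This pair's own difference changes by 0.1 kcal/mol between the two settings, within the rule's 0.5 kcal/mol; the 3-cyanophenyl member lies lower at B3LYP-D3(BJ)/def2-SVP, while at B3LYP-D3(BJ)/def2-TZVP no lower member can be named.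

How often such an estimate holds was counted on some computed cases of the class; for further cases it may hold less often.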